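`CC(=O)[CH:9]=[N+:1]=[N-:5].c1coc([C:7]#[N:4])n1>>CC(=O)[C@@H:9]1[N:1]=[N:5][N:4]=[C:7]1c1ncco1`

`CC(=O)[CH:9]=[N+:1]=[N-:5].COC[C:7]#[N:4]>>COC[C:7]1=[N:4][N:5]=[N:1][C@@H:9]1C(C)=O`

Each of the two reactions drawn here, read from left to right, is a 1,3-dipolar cycloaddition of a diazo compound to a cyano group.

Same in both: the diazo partner is diazoacetone, with an acetyl group on C9 and the diazo unit running C9, N1, N5, N1 in the middle and N5 at the end. The other partner in each case carries a cyano group, C7 triple-bonded to N4. Two bonds form, C9-C7 and N5-N4, and none breaks as drawn. C9-N1 drops to a single bond, and C7-N4 is triple in the reactant and double in the product. The one change is the group on C7. In the oxazol-2-yl member that group is an oxazole ring, five atoms including one oxygen and one nitrogen, bonded to C7 through the ring carbon between those two heteroatoms. In the methoxymethyl member it is a methylene carrying a methoxy group. Either way the group sits directly on C7, an atom that gains a bond. Each product is a five-membered ring of C9, N1, N5, N4 and C7, with N1-N5 drawn double and C9 as the saturated ring atom, holding a hydrogen and the acetyl group.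

The level B3LYP-D3(BJ)/def2-SVP and the gas phase apply to every barrier here; no structure is optimised anew for the other kind of energy: geometries and harmonic frequencies are those of B3LYP-D3(BJ)/def2-SVP; at 1.0 kcal/mol or less a gap counts as too close to call; either member's barrier starts from the separated molecules; a free energy here means 298.15 K and an ideal gas at 1 atm for every molecule; at the saddle point the two molecules move as one: of two molecules' translation and rotation only one molecule's is left, and the free energy counts that loss where the electronic energy does not.

The barriers in electronic energy are 17.6 kcal/mol for the oxazol-2-yl member and 19.1 kcal/mol for the methoxymethyl member; between the two lies a gap of 1.5 kcal/mol, the oxazol-2-yl member being the lower.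

The oxazol-2-yl member comes to a barrier of 31.3 kcal/mol in free energy, the methoxymethyl member to one of 32.9 kcal/mol; the gap is 1.6 kcal/mol, and the lower barrier is the oxazol-2-yl member's.

The oxazol-2-yl member's barrier moves by +13.7 kcal/mol from electronic energy to free energy, the methoxymethyl member's by +13.8 kcal/mol: the gap (the methoxymethyl member's barrier less the oxazol-2-yl member's) goes from +1.5 kcal/mol to +1.6 kcal/mol and so moves by 0.1 kcal/mol.

Among 32 counted pairs that 31 reactions of the class form, a gap moves by 0.7 kcal/mol in the median where a barrier moves by 13.7 kcal/mol (sizes alone), and by 1.2 kcal/mol or less in eight pairs of ten; of the 23 pairs whose gap is called in electronic energy, the order in free energy is the same in 17, the reverse in none and too close to call in 6; this pair is among those counted.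

Should a further pair of this class come up, the gap in free energy is estimated as the gap in electronic energy, plus or minus 1.2 kcal/mol in eight cases of ten; the barriers themselves move at least twice as far: 13.7 kcal/mol in the median against 0.7 kcal/mol; what is counted is what the change of the kind of energy does to a pair's gap, not the error of the harmonic treatment.

With 0.1 kcal/mol, the move of this pair's gap lies within the allowance of 1.2 kcal/mol; the order of the two holds, with the oxazol-2-yl member the lower in electronic energy as in free energy.

How often such an estimate holds was counted on some computed cases of the class; for further cases it may hold less often.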